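What happens in this step, `O=[C:3]=[CH:8]Br.O=[C:2]=[CH:5]Br>>O=[C:3]1[C@@H:8](Br)[C:2](=O)[C@@H:5]1Br`, and what can I take from its barrier?

As drawn, from left to right, this step is a [2+2] cycloaddition of two ketenes to a cyclobutane-1,3-dione.

Start with what sits on the reacting atoms. The two reactants are the same molecule, bromoketene, drawn twice and labelled apart. In one, C3 carries a doubly bonded oxygen and is doubly bonded to C8; in the other, C2 carries a doubly bonded oxygen and is doubly bonded to C5. C8 and C5 each bear one bromine and one hydrogen. Two bonds form, C8-C2 and C3-C5, each joining the bromine-bearing carbon of one molecule to the oxygen-bearing carbon of the other. C8-C3 drops to a single bond, and C5-C2 drops to a single bond. The product has a four-membered ring in the order C3, C8, C2, C5, and C8 and C5 are now stereocentres.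

All barriers rest on electronic energies from B3LYP-D3(BJ)/def2-SVP; a solvent model enters by single points alone, on the geometries optimised in the gas phase; each barrier stands above the separated molecules. From the gas phase to a conductor-like polarizable continuum model of toluene this step's barrier goes from 12.0 kcal/mol to 8.9 kcal/mol, and the shift is -3.1 kcal/mol. Among the steps counted for the class, 51 in all, the median shift of the barrier is -2.5 kcal/mol; eight of ten lie between -3.5 kcal/mol and -1.7 kcal/mol; this step belongs to those counted and lies within that span. If a further step of this class is in question, its barrier in the gas phase less 2.5 kcal/mol stands for the one in the conductor-like model of toluene, in most cases within 1.0 kcal/mol (so far does the span reach from its median); that margin is on the change of medium alone. With this step's own numbers the rule reads 12.0 kcal/mol less 2.5 kcal/mol, or 9.5 kcal/mol, and the calculation in the conductor-like model of toluene has 8.9 kcal/mol, a distance of 0.6 kcal/mol, inside the margin; without the 2.5 kcal/mol of the rule the gap is 3.1 kcal/mol.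

How often such an estimate holds was counted on some computed cases of the class; for further cases it may hold less often.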